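Read from `C/[N+:1]([CH2-:5])=[CH:8]/C#N.C[C:7]#[C:9]C#N>>C[N:1]1[CH2:5][C:9](C#N)=[C:7](C)[C@H:8]1C#N`, the bonds to be made are C8-C7 and C5-C9, and the drawing marks none to be broken. As drawn, from left to right, this step is a 1,3-dipolar cycloaddition of an azomethine ylide to an alkyne. The ylide `C/[N+:1]([CH2-:5])=[CH:8]/C#N` is an open chain of three heavy atoms, C5, N1 and C8, with a formal negative charge on the methylene end C5 and a formal positive charge on N1, which is drawn double-bonded to C8. C8 carries a hydrogen and a cyano group. The alkyne `C[C:7]#[C:9]C#N` has its triple bond between C7, which bears a methyl group, and C9, which bears a cyano group. The product `C[N:1]1[CH2:5][C:9](C#N)=[C:7](C)[C@H:8]1C#N` is one neutral molecule built on a five-membered ring of N1, C5, C9, C7 and C8. The new bond C8-C7 joins the cyano-bearing end of the ylide to the methyl-bearing carbon of the alkyne, and the new bond C5-C9 joins the methylene end to the cyano-bearing carbon of the alkyne. C7-C9 drops to a double bond. The double bond at N1 of the ylide is a single bond on the product side, and neither formal charge remains. C8 is a stereocentre in the product, drawn with one defined configuration. C7 lies between the two cyano-bearing ring atoms C8 and C9. Throughout this class two molecules become one; a reaction energy here is the product side's energy less the reactant side's, taken between the separate, relaxed molecules of the two sides; energies, geometries and harmonic frequencies alike come from B3LYP-D3(BJ)/def2-SVP, gas phase. A correction of +4.2 kcal/mol leads from this step's reaction energy of -69.9 kcal/mol in electronic energy to -65.7 kcal/mol with zero-point energy. Every vibration keeps some energy even at absolute zero, its zero-point energy; two molecules end as one, so free motion has turned into further vibrations, and the product side holds more zero-point energy. Leaving the class aside and counting all 22,029 computed steps in which two molecules become one, none larger than 28 non-hydrogen atoms, the corrections have their median at +4.5 kcal/mol; +3.4 kcal/mol to +5.6 kcal/mol holds four in five; a step of an unknown class can go by this: add 4.5 kcal/mol to its electronic reaction energy, give or take 1.1 kcal/mol. That count is mostly of cycloadditions, though, and a whole class of any kind can lie outside its margin. In this class by itself 482 steps are counted: a median correction of +4.8 kcal/mol, with four in five from +4.2 kcal/mol to +5.8 kcal/mol; this step lies at the lower end of that range. The finer rule puts the reaction energy with zero-point energy of a further step of the class at its electronic reaction energy plus 4.8 kcal/mol, margin 1.0 kcal/mol, as far as that range reaches from the median; the two margins come from how far the corrections scatter; the error of the level itself is in neither. Worked on this step, the rule by the count of molecules gives -65.4 kcal/mol; computed: -65.7 kcal/mol; 0.3 kcal/mol apart, inside the count's margin of 1.1 kcal/mol. With the class known, -69.9 kcal/mol plus 4.8 kcal/mol comes to -65.1 kcal/mol, which leaves 0.6 kcal/mol to the computed -65.7 kcal/mol, inside the class's margin of 1.0 kcal/mol; here the coarser rule comes nearer.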